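`O=[C:4]([N:7]=[N+:9]=[N-:5])[C:3]1(C2OCCO2)CCC1>>[N:5]#[N:9].O=[C:4]=[N:7][C:3]1(C2OCCO2)CCC1` is the 1,3-dioxolan-2-yl member, and `O=[C:4]([N:7]=[N+:9]=[N-:5])[C:3]1(c2ccccn2)CCC1>>[N:5]#[N:9].O=[C:4]=[N:7][C:3]1(c2ccccn2)CCC1` is the 2-pyridyl member. The two reactions shown share their class: either one, taken from left to right as drawn, is a Curtius rearrangement.

Both members start from the same working end, an acyl azide carried by a cyclobutane ring, and C3 is the ring carbon that bears it. On the left-hand side of each reaction stands one molecule: C3 is bonded to the carbonyl carbon C4, C4 is bonded to N7, and N7 is the end of the azide chain N7, N9, N5, drawn with a positive charge on N9 and a negative charge on N5. On the right-hand side stand two molecules: dinitrogen, made of N5 and N9, and an isocyanate in which C3 carries N7 and N7 is doubly bonded to C4.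

The right-hand side has a new bond, C3-N7, that the left-hand side lacks. C3-C4 is gone, and N7-N9 breaks. C4-N7 rises to a double bond, and N9-N5, drawn double on the left, is triple on the right.

The one changed group sits on C3, an atom whose bonds change, on both sides of the reaction. In the 1,3-dioxolan-2-yl member it is a five-membered ring with two oxygens, joined to C3 through the carbon between those oxygens. In the 2-pyridyl member it is a pyridine ring, joined to C3 through the carbon next to the ring nitrogen. On the left-hand side the group shares C3 with C4; on the right-hand side it shares C3 with N7.

Which member has the lower, that is the more negative, reaction energy is said only for differences above 1.0 kcal/mol; right-hand side less left-hand side, taken between the separate, relaxed molecules of the two sides: that is either member's reaction energy; the structures of reactants and products were optimised once, at B3LYP-D3(BJ)/def2-SVP, and their harmonic frequencies come from that level too; only the kind of energy changes; level and medium stay B3LYP-D3(BJ)/def2-SVP and the gas phase; each free energy is that of ideal gases at 1 atm and 298.15 K; two product molecules have more free motion than the one reactant had, and only the free energy counts that gain of entropy. The 1,3-dioxolan-2-yl member has a reaction energy of -48.7 kcal/mol in electronic energy, the 2-pyridyl member one of -46.3 kcal/mol; the difference comes to 2.4 kcal/mol, and the lower value belongs to the 1,3-dioxolan-2-yl member. In free energy the 1,3-dioxolan-2-yl member shows a reaction energy of -61.1 kcal/mol, the 2-pyridyl member one of -58.6 kcal/mol: the 1,3-dioxolan-2-yl member is lower in reaction energy by 2.5 kcal/mol. Run the 2-pyridyl member's reaction forwards and the 1,3-dioxolan-2-yl member's backwards, on paper: the energy of that exchange is the 2-pyridyl member's reaction energy less the 1,3-dioxolan-2-yl member's. As the kind of energy changes, the 1,3-dioxolan-2-yl member's reaction energy shifts by -12.4 kcal/mol, the 2-pyridyl member's by -12.3 kcal/mol; the difference reads +2.4 kcal/mol in electronic energy and +2.5 kcal/mol in free energy and so changes by 0.1 kcal/mol. Within the class (297 counted pairs from 203 reactions), by size, reaction energies shift by 12.7 kcal/mol in the median and differences change by 0.4 kcal/mol; eight in ten differences change by no more than 0.8 kcal/mol; 148 pairs can be ranked in electronic energy, and in free energy the ranking is unchanged in 126, reversed in none and lost, as too close, in 22; that count includes this pair. Looking ahead to the next pair of this class, the difference in electronic energy serves as the estimate in free energy, to within 0.8 kcal/mol eight times out of ten; of the 148 ranked pairs the ranking survives in 126; single reaction energies are shifted at least twice as much, 12.7 kcal/mol against 0.4 kcal/mol in the median; whether the harmonic treatment is right in itself, these counts do not say. Carried over unchanged, this pair's difference would be off by 0.1 kcal/mol, within the 0.8 kcal/mol allowed; the ranking is the same both times: the 1,3-dioxolan-2-yl member lies lower in electronic energy and in free energy.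

How often such an estimate holds was counted on some computed cases of the class; for further cases it may hold less often.

With the geometries unchanged, a better level, ωB97M-V/def2-TZVP, gives electronic reaction energies of -58.1 kcal/mol for the 1,3-dioxolan-2-yl member and -55.5 kcal/mol for the 2-pyridyl member.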